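Before anything is claimed, look at what is drawn: `c1c(C(C)=O)[nH]c2ncc(CCc3c(C)ccc(N(C[CH:5]=[CH2:4])C(=O)c4ccc(cc4)CN4CCN(CC4)C)[c:8]3)cc21>>n1c2c(cc(C(C)=O)[nH]2)cc(c1)CCc1[c:8]2c(N(C(=O)c3ccc(cc3)CN3CCN(CC3)C)C[C@@H:5]2[CH2:4])ccc1C`. C8 is an aryl ring carbon that bears the open valence and no hydrogen. One of its ring neighbours carries the amide nitrogen, and the other carries the two-carbon linker to the bicyclic heteroaromatic part. C5 is the inner alkene carbon and bears a methylene group. That methylene is bonded to the same amide nitrogen, which also bears the carbonyl group. C4 is the terminal alkene carbon. One bond is drawn as forming, C5-C8, and none is drawn as breaking. C4-C5 becomes a single bond, and the product carries the open valence on C4. This is a five-membered ring closure by an aryl radical onto an allyl group.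

What has to be known about the transition state? How close do C5 and C8 stand there, and how long is C4-C5 in that same structure? The computed structure shows C5-C8 measuring 2.32 Å at the saddle, along with C4-C5 at 1.34 Å in the transition state. To judge the second length, the reactant is needed: it has C4-C5 of length 1.33 Å in the path's first minimum. The product supplies the other reference values, with a C5-C8 separation of 1.53 Å at the product end of the path and C4-C5 at 1.48 Å at the product end of the path.

How high does the barrier lie, and can the figure be trusted without qualification? Here, barriers count from the reactant-side minimum, in gas-phase electronic energy. The structures and energies come from OrbMol v2, a neural network potential. The computation shows a 1.6 kcal/mol barrier. And where does the energy of the step come to rest? For that, it has a reaction energy that comes to -33.9 kcal/mol between the two end minima. One starting conformer underlies the barrier. The potential imitates ωB97M-V with def2-TZVPD.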